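`C[C:7](Cl)=[C:8]=O.CC(C(C)C)=[C:6]=[O:5]`

The chlorine atom and a methyl group both sit on C7 of the ketene `C[C:7](Cl)=[C:8]=O`, and C7 is doubly bonded to the central ketene carbon C8, which otherwise carries only its terminal oxygen atom. In the ketene `CC(C(C)C)=[C:6]=[O:5]` the central carbon is C6. It is doubly bonded on one side to the terminal oxygen O5 and on the other to a carbon that bears a methyl group and an isopropyl group, so the two alkyl groups stand next to C6 and not on it. The reaction as drawn is `C[C:7](Cl)=[C:8]=O.CC(C(C)C)=[C:6]=[O:5]>>C/C(C(C)C)=[C:6]1/[C@@:7](C)(Cl)[C:8](=O)[O:5]1`. As drawn, from left to right, this step is a [2+2] cycloaddition of two ketenes to a 4-alkylidene beta-lactone (the diketene type). The product ring holds four atoms, in the sequence C6, C7, C8, O5. Two bonds form between the two molecules. C7-C6 is a new carbon-carbon bond, and it joins the carbon that bears chlorine to the central carbon of the other ketene. C8-O5 is a new carbon-oxygen bond, and it joins the central carbon of the chlorine-bearing ketene to the oxygen of the other ketene. C7-C8 drops to a single bond. C6-O5 drops to a single bond as well, and O5 becomes the ring oxygen, bonded to C6 and to C8. In the product C8 carries its own oxygen as a carbonyl group outside the ring, and with O5 beside it this carbon is the centre of a cyclic ester group. C6 keeps its double bond to the carbon with the methyl and isopropyl groups, and that double bond now stands outside the ring. C7 is a saturated ring carbon in the product, with four different substituents: the methyl group, chlorine, C6 and C8. The product is drawn with one configuration at C7 and one geometry at the double bond on C6. Every atom of the two ketenes reappears in this one product, and the chlorine atom and all the alkyl groups stay on the carbons that carried them in the ketenes.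

How far a bond has come means the share that it has made of its change in Wiberg bond order between the path's two ends; energies are electronic, at B3LYP-D3(BJ)/def2-SVP, in the gas phase, counted from the complex of the two partners. The barrier comes to 25.3 kcal/mol, the reaction energy to -31.9 kcal/mol. The saddle point has C7-C6 at 2.01 Å (bond order 0.40) and C8-O5 at 2.17 Å (bond order 0.18). 29%: so far, on the mean, the two forming bonds have come at the saddle point; over 251 steps of the class, computed alike, the median is 33%, and the middle eight tenths run from 26% to 44%: this step lies inside that span. Of these steps the half with a reaction energy of -30.8 kcal/mol or under has its saddle points at a median of 28%, the other half at 39%: in this class the bonds have come less far at the saddle points of the more downhill steps; this step is of the more downhill half. Three classes computed alike, in the order of their median reaction energies, each with that median and with the median of how far the bonds have come at its saddle points: a 1,3-dipolar cycloaddition of a nitrile ylide to an alkyne, 46 steps: -91.5 kcal/mol, 16%; this step's class, 251 steps: -30.8 kcal/mol, 33%; a loss of dihydrogen from a cyclohexa-1,4-diene to an arene, 45 steps: -3.4 kcal/mol, 47%. Of every 100 steps of this step's class 97 have the bond in C7-C6's place further along at the saddle point, 0 the one in C8-O5's place, and in 3 the two are level or no call can be made; in this step C7-C6 is the further along. In this step's class the bonds have come within 11 points of the class's median in eight of ten or more of the steps: so much to allow for on a next step of the class; less far the more downhill that next step is.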